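Bonds to make and break in `Cc1cc(O[Si](C)(C)C)c[n:9][c:8]1[N:1]=[N+:3]=[N-:4]>>Cc1cc(O[Si](C)(C)C)c[n:9]2[c:8]1[n:1][n:3][n:4]2`: N9-N4 is the one bond that forms, and no bond breaks outright. N9 is the ring nitrogen bonded to C8, and C8 carries the azide chain N1, N3, N4, so closing N9 onto the end nitrogen N4 makes a five-membered ring of N9, C8, N1, N3 and N4, fused to the six-membered ring. C8-N1 gains double-bond character, and N1-N3 loses it. N3-N4, drawn double in the azide, is a bond of the new ring in the product. The methyl group and the trimethylsilyloxy group stand on the six-membered ring in both structures.

As drawn, from left to right, this step is an azide-tetrazole ring closure.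

The saddle point and the minima on both sides were optimised at B3LYP-D3(BJ)/def2-SVP, and every other level here is a single point on those geometries. Note to self: every number below belongs to this one saddle point and its two minima, nothing else. How high is the barrier at the geometry's own level? Does the product end up above or below the reactant? And what does each further level give for these two quantities?

The level is B3LYP-D3(BJ)/def2-SVP in the gas phase, the energies are given in electronic energy and a barrier is counted from the reactant at its lowest located minimum, unless something else is named. For the closure of the new ring, the calculation finds a barrier of 20.2 kcal/mol at B3LYP-D3(BJ)/def2-SVP in the gas phase, in electronic energy, above the reactant at its lowest located minimum. Alongside it stands a 0.2 kcal/mol reaction energy at B3LYP-D3(BJ)/def2-SVP in the gas phase, in electronic energy, between the reactant and the product, each at its lowest located minimum.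

Now a level whose name differs in the basis set alone: B3LYP-D3(BJ)/6-31G(d). On those geometries it carries a barrier of 17.6 kcal/mol at B3LYP-D3(BJ)/6-31G(d)//B3LYP-D3(BJ)/def2-SVP in the gas phase, in electronic energy, above the reactant at its lowest located minimum. With that comes a -3.1 kcal/mol reaction energy at B3LYP-D3(BJ)/6-31G(d)//B3LYP-D3(BJ)/def2-SVP in the gas phase, in electronic energy, between the reactant and the product, each at its lowest located minimum. Set against B3LYP-D3(BJ)/def2-SVP, B3LYP-D3(BJ)/6-31G(d)//B3LYP-D3(BJ)/def2-SVP lowers the barrier, counted from the reactant at its lowest located minimum, by 2.6 kcal/mol; both barriers are in electronic energy in the gas phase.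

Next, the basis set of the geometry's own level with another functional: PBE0-D3(BJ)/def2-SVP. On the same geometries it has a barrier of 20.4 kcal/mol at PBE0-D3(BJ)/def2-SVP//B3LYP-D3(BJ)/def2-SVP in the gas phase, in electronic energy, above the reactant at its lowest located minimum. Beside it stands a -4.2 kcal/mol reaction energy at PBE0-D3(BJ)/def2-SVP//B3LYP-D3(BJ)/def2-SVP in the gas phase, in electronic energy, between the reactant and the product, each at its lowest located minimum. Set against B3LYP-D3(BJ)/def2-SVP, PBE0-D3(BJ)/def2-SVP//B3LYP-D3(BJ)/def2-SVP moves the barrier, counted from the reactant at its lowest located minimum, by 0.2 kcal/mol: the two values count as about the same; both barriers are in electronic energy in the gas phase.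

Three levels remain, and their names share one basis set: M06-2X/def2-TZVP, ωB97X-D/def2-TZVP and ωB97M-V/def2-TZVP. Taking them in that order, the calculation has a barrier of 23.4 kcal/mol at M06-2X/def2-TZVP//B3LYP-D3(BJ)/def2-SVP in the gas phase, in electronic energy, above the reactant at its lowest located minimum. The ends of the step stand at a -3.3 kcal/mol reaction energy at M06-2X/def2-TZVP//B3LYP-D3(BJ)/def2-SVP in the gas phase, in electronic energy, between the reactant and the product, each at its lowest located minimum. Set against B3LYP-D3(BJ)/def2-SVP, M06-2X/def2-TZVP//B3LYP-D3(BJ)/def2-SVP raises the barrier, counted from the reactant at its lowest located minimum, by 3.2 kcal/mol; both barriers are in electronic energy in the gas phase.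

The second of the three carries a barrier of 21.5 kcal/mol at ωB97X-D/def2-TZVP//B3LYP-D3(BJ)/def2-SVP in the gas phase, in electronic energy, above the reactant at its lowest located minimum. With it comes a -4.6 kcal/mol reaction energy at ωB97X-D/def2-TZVP//B3LYP-D3(BJ)/def2-SVP in the gas phase, in electronic energy, between the reactant and the product, each at its lowest located minimum. Set against B3LYP-D3(BJ)/def2-SVP, ωB97X-D/def2-TZVP//B3LYP-D3(BJ)/def2-SVP raises the barrier, counted from the reactant at its lowest located minimum, by 1.3 kcal/mol; both barriers are in electronic energy in the gas phase.

The third has a barrier of 19.8 kcal/mol at ωB97M-V/def2-TZVP//B3LYP-D3(BJ)/def2-SVP in the gas phase, in electronic energy, above the reactant at its lowest located minimum. Beside that stands a -5.9 kcal/mol reaction energy at ωB97M-V/def2-TZVP//B3LYP-D3(BJ)/def2-SVP in the gas phase, in electronic energy, between the reactant and the product, each at its lowest located minimum. Set against B3LYP-D3(BJ)/def2-SVP, ωB97M-V/def2-TZVP//B3LYP-D3(BJ)/def2-SVP moves the barrier, counted from the reactant at its lowest located minimum, by 0.4 kcal/mol: the two values count as about the same; both barriers are in electronic energy in the gas phase.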